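Reading the drawing first: one end of the chain is a methylene carrying a furan ring, and the other end carbon carries a vinyl group. The step as drawn: `C=C/[CH:4]=[CH:7]\[CH:9]=[CH:2]/[CH2:5]c1ccco1>>C=C[CH2:4]/[CH:7]=[CH:9]\[CH:2]=[CH:5]\c1ccco1`. C5 holds the furan ring and H5, and C4 holds the vinyl group. The step drawn here, read from left to right, is a [1,5]-sigmatropic hydrogen shift.

H5-C4 forms and H5-C5 breaks. C5-C2 rises to a double bond, C9-C7 rises to a double bond, C2-C9 drops to a single bond and C7-C4 drops to a single bond. On the left three double bonds run in conjugation, and C5 separates them from the furan ring. On the right two double bonds run into the furan ring, and C4 separates the vinyl group from them.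

The forecaster reasoned that the cis double bonds should already bring C4 and C5 within reach. It expected no large cost beyond bending the chain. It reasoned that the furan ring and the vinyl group should both stabilize the delocalized character building up at the two ends, and that this should lower the barrier noticeably against an unsubstituted chain. For the two sides, the forecaster judged that conjugation into the furan ring should be worth slightly more than a bare third alkene. It reasoned that the trans double bond at the furan ring should add a further small gain. It concluded that the reaction should run modestly downhill.

Convention for everything below: barriers are counted from the reactant at its lowest located minimum; unless something else is named they are given in electronic energy, in the gas phase, at ωB97M-V/def2-TZVP//B3LYP-D3(BJ)/def2-SVP. For the shift of H5, the calculation finds a barrier in electronic energy above the reactant at its lowest located minimum at ωB97M-V/def2-TZVP//B3LYP-D3(BJ)/def2-SVP in the gas phase that comes to 39.1 kcal/mol. The blind forecast of 31.0 kcal/mol for the barrier in electronic energy above the reactant at its lowest located minimum at ωB97M-V/def2-TZVP//B3LYP-D3(BJ)/def2-SVP in the gas phase came out 8.1 kcal/mol too low.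

Now keep the structures and change the method. With the saddle point and the minima on both sides kept as optimised at B3LYP-D3(BJ)/def2-SVP, the barrier in electronic energy above the reactant at its lowest located minimum in the gas phase comes to 35.2 kcal/mol at B3LYP-D3(BJ)/def2-SVP, 39.2 kcal/mol at M06-2X/def2-TZVP, 33.3 kcal/mol at PBE0-D3(BJ)/def2-SVP, 34.6 kcal/mol at PBE0-D3(BJ)/def2-TZVP and 39.1 kcal/mol at ωB97M-V/def2-TZVP. Level by level, set against B3LYP-D3(BJ)/def2-SVP, M06-2X/def2-TZVP//B3LYP-D3(BJ)/def2-SVP raises the barrier, counted from the reactant at its lowest located minimum, by 4.0 kcal/mol, both in electronic energy in the gas phase. Next, set against B3LYP-D3(BJ)/def2-SVP, PBE0-D3(BJ)/def2-SVP//B3LYP-D3(BJ)/def2-SVP lowers the barrier, counted from the reactant at its lowest located minimum, by 1.9 kcal/mol, both in electronic energy in the gas phase. Finally, set against B3LYP-D3(BJ)/def2-SVP, PBE0-D3(BJ)/def2-TZVP//B3LYP-D3(BJ)/def2-SVP moves the barrier, counted from the reactant at its lowest located minimum, by 0.6 kcal/mol, which counts as about the same, both in electronic energy in the gas phase.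

Where the step leads: the calculation gives a -3.4 kcal/mol reaction energy in electronic energy between the minima at the two ends of the path at ωB97M-V/def2-TZVP//B3LYP-D3(BJ)/def2-SVP in the gas phase. Beside it stands a -4.5 kcal/mol reaction energy in electronic energy between the minima at the two ends of the path at B3LYP-D3(BJ)/def2-SVP in the gas phase. The remaining energy of the step is a -0.9 kcal/mol reaction energy in electronic energy between the separate, relaxed molecules of the two sides at ωB97M-V/def2-TZVP//B3LYP-D3(BJ)/def2-SVP in the gas phase. The blind forecast of -3.0 kcal/mol for the reaction energy in electronic energy between the separate, relaxed molecules of the two sides at ωB97M-V/def2-TZVP//B3LYP-D3(BJ)/def2-SVP in the gas phase came out 2.1 kcal/mol too low.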